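`O=c1o[cH:2][cH:6][cH:7][cH:3]1.c1csc([C:8]#[CH:4])c1>>O=C1O[C@@H:2]2[CH:6]=[CH:7][C@H:3]1[CH:4]=[C:8]2c1cccs1`

`O=c1o[cH:2][cH:6][cH:7][cH:3]1.[CH:4]#[CH:8]>>O=C1O[C@H:2]2[CH:6]=[CH:7][C@@H:3]1[CH:4]=[CH:8]2`

As drawn, from left to right, either reaction is a Diels-Alder reaction of a 2-pyrone with an alkyne.

Both reactions start from the same pyrone, a six-membered ring of five carbon atoms and one oxygen atom, with a carbonyl group at a carbon next to that oxygen. Its four remaining ring carbons, C2, C6, C7 and C3 in sequence, each bear hydrogen and make up the diene; C2 is bonded to the ring oxygen and C3 to the carbonyl carbon. The partner in each case is an alkyne, with C4 and C8 joined by the triple bond and hydrogen on C4. In the 2-thienyl member and the hydrogen member alike, C3-C4 and C2-C8 form as new bonds, and no bond breaks. C3-C7 and C6-C2 drop to single bonds, C7-C6 rises to a double bond, and C4-C8 is drawn as a double bond in the product. The one group that is changed sits on C8, itself an atom that gains a bond: the 2-thienyl member carries there a thiophene ring, joined through its carbon next to sulfur, and the hydrogen member carries a hydrogen atom. Each product is a bicyclic lactone, in which the ester group spans a six-membered carbon ring with two double bonds.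

Each structure is optimised at B3LYP-D3(BJ)/def2-SVP, and the harmonic frequencies are computed on it at the same level; the two barriers have one kind of zero: the separated molecules; all barriers here come from one level, B3LYP-D3(BJ)/def2-SVP, in the gas phase; no lower barrier is named where the two lie within 1.0 kcal/mol; 298.15 K and 1 atm, ideal gas, are the conditions of the free energies; from two separated molecules a barrier in free energy also counts the free motion that is lost when the two move as one at the saddle point, which the electronic energy leaves out.

In electronic energy, the 2-thienyl member has a barrier of 19.6 kcal/mol and the hydrogen member one of 19.6 kcal/mol; no gap shows to the tenth: too close to call.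

In free energy the calculation gives 32.7 kcal/mol for the 2-thienyl member and 31.1 kcal/mol for the hydrogen member; the hydrogen member's is the lower by 1.6 kcal/mol.

From electronic energy to free energy the 2-thienyl member's barrier moves by +13.1 kcal/mol and the hydrogen member's by +11.5 kcal/mol; taken as the hydrogen member's barrier less the 2-thienyl member's, the gap is 0.0 kcal/mol in electronic energy and -1.6 kcal/mol in free energy, a move of 1.6 kcal/mol.

Across 533 counted pairs of 315 reactions in this class, the sizes of the moves have these medians: 13.3 kcal/mol for a barrier, 0.6 kcal/mol for a gap; for eight of ten gaps the move is 1.9 kcal/mol or less; of the 344 pairs whose gap is called in electronic energy, the order is kept in free energy by 265, turned round by 4 and too close to call for 75; this pair is among those counted.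

Where a further pair of the class comes in, take the gap in electronic energy as the estimate of the gap in free energy, usually to within 1.9 kcal/mol; the barriers themselves move at least twice as far: 13.3 kcal/mol in the median against 0.6 kcal/mol; the 1.9 kcal/mol comes from the spread of the gaps' moves and holds nothing of the error of the harmonic treatment.

This pair's gap moves by 1.6 kcal/mol, within the 1.9 kcal/mol that eight of ten keep; and an order that cannot be called in electronic energy is called in free energy: the lower barrier is the hydrogen member's.

How often such an estimate holds was counted on some computed cases of the class; for further cases it may hold less often.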